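`Br[C:4]#[N+:3][O-:9].COB(OC)/[CH:1]=[CH:8]/C`

Study notes on this step, for rereading later. Start with the drawing. On the left partner, bromine sits on C4, C4 is triple-bonded to N3, and N3 carries O9; the formal plus stands on N3 and the formal minus on O9. On the other partner, C1 and C8 are the two carbons of the double bond, each with one hydrogen. C1 carries a boron atom with two methoxy groups on it, and C8 carries a methyl group; these two groups stand trans across C1-C8 as drawn.

The reaction as drawn: `Br[C:4]#[N+:3][O-:9].COB(OC)/[CH:1]=[CH:8]/C>>COB(OC)[C@H:1]1[C:4](Br)=[N:3][O:9][C@@H:8]1C`.

As drawn, from left to right, this step is a 1,3-dipolar cycloaddition of a nitrile oxide to an alkene.

Now read the right-hand side against the left. The new bonds are C4-C1 and O9-C8, so two bonds form. C1, the carbon with boron, ends up joined to C4; C8, the carbon with the methyl group, ends up joined to O9. C1-C8 drops to a single bond. C4-N3 is drawn triple on the left and double on the right. The right-hand side has a ring of five atoms: C1, C4, N3, O9 and C8. Bromine stays on C4, boron stays on C1, and the methyl group stays on C8. Both C1 and C8 are drawn with a defined configuration in the ring.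

Now the calculation. Here the level is B3LYP-D3(BJ)/def2-SVP in the gas phase, energies are told in electronic energy and a barrier is measured from the complex of the two partners, save where something else is named. Charges are IAO charges and bond orders are Wiberg bond orders in the IAO basis.

How far apart are C4 and C1, and O9 and C8, at the opening of the stretch where the bonds change? 2% of the way along the stretch of the path in which the bonds change, the electronic energy at B3LYP-D3(BJ)/def2-SVP in the gas phase lies 6.2 kcal/mol above the complex of the two partners; C4-C1 measures 2.65 Å (bond order 0.05), O9-C8 measures 2.61 Å (0.06).

Where does the transition state lie? The transition state comes at 29% of the stretch of the path in which the bonds change. How far have the bond changes come there? Judged by how far the bond changes have come at the transition state, 22% on average (under 40% early, over 60% late), the transition state is early; the per cent of the stretch says where it lies on the way, which is another measure. The path runs in one stage.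

How high does the path climb to it? The path has a barrier that comes to 9.8 kcal/mol above the complex of the two partners, in electronic energy at B3LYP-D3(BJ)/def2-SVP in the gas phase. Beside it stands a barrier that comes to 13.0 kcal/mol above the complex of the two partners, in electronic energy at ωB97M-V/def2-TZVP//B3LYP-D3(BJ)/def2-SVP in the gas phase.

And further on, what do C4-C1 and O9-C8 measure? 75% of the way along the stretch of the path in which the bonds change, the electronic energy at B3LYP-D3(BJ)/def2-SVP in the gas phase lies 13.2 kcal/mol below the complex of the two partners; C4-C1 measures 1.77 Å (bond order 0.79), O9-C8 measures 1.89 Å (0.65). The point at 75% of that stretch is not the path's end: its energy stands 30.8 kcal/mol above the minimum at the product end of the path. The calculation gives a reaction energy that comes to -44.0 kcal/mol between the minima at the two ends of the path, in electronic energy at B3LYP-D3(BJ)/def2-SVP in the gas phase. With the geometries unchanged, a better level, ωB97M-V/def2-TZVP, gives this step a reaction energy of -52.9 kcal/mol.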